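Question: for the oxygen transfer `CS[C:9](C)=[CH2:4].C[C:10](=[O:5])[O:7][OH:8]>>CS[C@:9]1(C)[CH2:4][O:8]1.C[C:10]([OH:5])=[O:7]`, how does the computed barrier come out at each level of theory applied to it?

Begin with the groups around the reacting atoms. In `CS[C:9](C)=[CH2:4]` the double bond joins C4, a terminal methylene carbon, to C9, which carries a methyl group and a methylthio group. In `C[C:10](=[O:5])[O:7][OH:8]` the carbonyl carbon C10 holds a methyl group, the carbonyl oxygen O5 and the oxygen O7; O7 is bonded to the terminal oxygen O8, and O8 bears H8. The products are `CS[C@:9]1(C)[CH2:4][O:8]1` and `C[C:10]([OH:5])=[O:7]`.

The bond changes can be read from these drawings. C4-O8 forms and C9-O8 forms, so a three-membered ring of two carbons and one oxygen closes in the product. C4-C9 drops to a single bond. O8-O7 breaks and O8-H8 breaks, while H8-O5 forms, so the hydrogen ends on what was the carbonyl oxygen. O7-C10 rises to a double bond and C10-O5 drops to a single bond; the acid that leaves has its two oxygens in exchanged roles.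

The saddle point and the minima on both sides were optimised at B3LYP-D3(BJ)/def2-SVP in the gas phase, and every other level is a single point on those structures. How high is the barrier at the level of the geometries, and what does each other level give? As a convention, what follows is electronic energy at B3LYP-D3(BJ)/def2-SVP in the gas phase wherever nothing else is named, with each barrier counted from the separated molecules.

For the saddle point at the geometry's own level the calculation finds a barrier in electronic energy above the separated molecules at B3LYP-D3(BJ)/def2-SVP in the gas phase that comes to 7.6 kcal/mol. As for the part of the dispersion term, at B3LYP-D3(BJ)/def2-SVP, in electronic energy, the D3(BJ) dispersion term lowers the barrier, counted from the separated molecules, by 4.7 kcal/mol. With that term left out, the result is a barrier in electronic energy above the separated molecules at B3LYP/def2-SVP//B3LYP-D3(BJ)/def2-SVP in the gas phase that comes to 12.4 kcal/mol. The other basis set in the series brings a barrier in electronic energy above the separated molecules at B3LYP/6-31G(d)//B3LYP-D3(BJ)/def2-SVP in the gas phase that comes to 11.3 kcal/mol. Next in the series stands a barrier in electronic energy above the separated molecules at PBE0-D3(BJ)/def2-TZVP//B3LYP-D3(BJ)/def2-SVP in the gas phase that comes to 13.2 kcal/mol. The two remaining levels yield a barrier in electronic energy above the separated molecules at ωB97X-D/6-311+G(d,p)//B3LYP-D3(BJ)/def2-SVP in the gas phase that comes to 16.8 kcal/mol and a barrier in electronic energy above the separated molecules at ωB97M-V/def2-TZVP//B3LYP-D3(BJ)/def2-SVP in the gas phase that comes to 20.6 kcal/mol.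

What is the energy of the reaction itself? The geometry's own level has a -46.1 kcal/mol reaction energy in electronic energy between the separate, relaxed molecules of the two sides at B3LYP-D3(BJ)/def2-SVP in the gas phase. The single points start with a -46.0 kcal/mol reaction energy in electronic energy between the separate, relaxed molecules of the two sides at B3LYP/def2-SVP//B3LYP-D3(BJ)/def2-SVP in the gas phase and a -44.9 kcal/mol reaction energy in electronic energy between the separate, relaxed molecules of the two sides at B3LYP/6-31G(d)//B3LYP-D3(BJ)/def2-SVP in the gas phase. Then comes a -47.6 kcal/mol reaction energy in electronic energy between the separate, relaxed molecules of the two sides at PBE0-D3(BJ)/def2-TZVP//B3LYP-D3(BJ)/def2-SVP in the gas phase. The series closes with a -50.4 kcal/mol reaction energy in electronic energy between the separate, relaxed molecules of the two sides at ωB97X-D/6-311+G(d,p)//B3LYP-D3(BJ)/def2-SVP in the gas phase and a -47.8 kcal/mol reaction energy in electronic energy between the separate, relaxed molecules of the two sides at ωB97M-V/def2-TZVP//B3LYP-D3(BJ)/def2-SVP in the gas phase.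

Now the shifts of the barrier against the geometry's own level, in the same order. In electronic energy in the gas phase, the change from B3LYP-D3(BJ)/def2-SVP to B3LYP/6-31G(d)//B3LYP-D3(BJ)/def2-SVP raises the barrier, counted from the separated molecules, by 3.7 kcal/mol. In electronic energy in the gas phase, the change from B3LYP-D3(BJ)/def2-SVP to PBE0-D3(BJ)/def2-TZVP//B3LYP-D3(BJ)/def2-SVP raises the barrier, counted from the separated molecules, by 5.6 kcal/mol. In electronic energy in the gas phase, the change from B3LYP-D3(BJ)/def2-SVP to ωB97X-D/6-311+G(d,p)//B3LYP-D3(BJ)/def2-SVP raises the barrier, counted from the separated molecules, by 9.2 kcal/mol. In electronic energy in the gas phase, the change from B3LYP-D3(BJ)/def2-SVP to ωB97M-V/def2-TZVP//B3LYP-D3(BJ)/def2-SVP raises the barrier, counted from the separated molecules, by 13.0 kcal/mol.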